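`CC(C)(C)[NH2+:8][BH3-:5].[CH2:7]=[O:1]`

Start with what sits around the reacting atoms. The nitrogen N8 bears a tert-butyl group, the hydrogen H8, one further hydrogen and the boron B5, and the drawing gives it a positive formal charge. B5 bears H5 and two further hydrogens and carries a negative formal charge. The other partner is formaldehyde, in which C7 bears two hydrogens and a double bond to O1.

As drawn, the reaction is `CC(C)(C)[NH2+:8][BH3-:5].[CH2:7]=[O:1]>>CC(C)(C)[NH:8][BH2:5].[CH3:7][OH:1]`. As drawn, from left to right, this step is a transfer of two hydrogens from an amine borane to a carbonyl group.

The labels say where each atom goes. H8 leaves N8 for O1, and H5 leaves B5 for C7. H8-O1 and H5-C7 form, H8-N8 and B5-H5 break, and C7-O1 drops to a single bond. The tert-butyl group stays on N8 on both sides, and the right-hand side shows no formal charges. With four bonds changing and two hydrogens moving, several questions are open, and each waits for its place on the path.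

Barriers are counted from the complex of the two partners; unless something else is named they are given in electronic energy, in the gas phase, at B3LYP-D3(BJ)/def2-SVP. The charges are IAO charges and the bond orders are of Wiberg's kind, in the IAO basis.

Take the atoms in motion at the reactant end of the path. Where do H8 and H5 stand there? 2% into the stretch of the path in which the bonds change, the electronic energy at B3LYP-D3(BJ)/def2-SVP in the gas phase stands at 1.3 kcal/mol above the complex of the two partners; H8-O1 is 1.78 Å long (bond order 0.07), H5-C7 is 2.01 Å long (0.08), H8-N8 is 1.04 Å long (0.82), B5-H5 is 1.24 Å long (0.88).

The path has a single stage. How high is the saddle point that H8 and H5 have to cross? The calculation finds a 5.6 kcal/mol barrier in electronic energy above the complex of the two partners at B3LYP-D3(BJ)/def2-SVP in the gas phase. Beside it stands a 9.9 kcal/mol barrier in electronic energy above the complex of the two partners at ωB97M-V/def2-TZVP//B3LYP-D3(BJ)/def2-SVP in the gas phase.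

Where on the way does that transition state lie? The transition state comes at 42% of the stretch of the path in which the bonds change.

How much of the change in bond order has been made there? The four forming and breaking bonds have made 37% of their change in bond order at the transition state, on average: by that measure (under 40% early, over 60% late) it is early; where it lies on the way, in per cent of the stretch, is another measure.

Next on the path, the atoms to watch are H8, between N8 and O1, and H5, between B5 and C7. 50% into the stretch of the path in which the bonds change, the electronic energy at B3LYP-D3(BJ)/def2-SVP in the gas phase stands at 2.8 kcal/mol above the complex of the two partners; H8-O1 is 1.20 Å long (bond order 0.47), H5-C7 is 1.24 Å long (0.63), H8-N8 is 1.29 Å long (0.42), B5-H5 is 1.49 Å long (0.32).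

Here, at 50% of that stretch the path is not yet at its end: the energy there lies 24.2 kcal/mol above the minimum at the product end of the path. The calculation gives a -21.4 kcal/mol reaction energy in electronic energy between the minima at the two ends of the path at B3LYP-D3(BJ)/def2-SVP in the gas phase.

Do H8-O1 and H8-N8 change in concert, or one behind the other? Along the path H8-O1 and H8-N8 change together. H8-O1 reaches half of its change at 49% of the stretch of the path in which the bonds change, and H8-N8 reaches half of its change at 49% of that stretch.

And what of the two bonds at H5, along the stretch? B5-H5 reaches half of its change at 43% of that stretch, and H5-C7 reaches half of its change at 44% of that stretch.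

How do B5-H5 and H5-C7 stand to each other at the transition state? B5-H5 and H5-C7 are about equally far along at the transition state.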